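Note to self, reading the groups at the reacting atoms straight off the drawing: `Fc1cc(F)cc([C:5]2=[C:4](C(F)(F)F)[C@H:3]3CC[C@@H:8]2[C:1]3=[O:9])c1>>[O+:9]#[C-:1].Fc1cc(F)cc([C:5]2=[CH:8]CC[CH:3]=[C:4]2C(F)(F)F)c1`. As drawn, from left to right, this step is a cheletropic loss of carbon monoxide from a cyclic ketone to a diene.

Left side first. The reactant, `[O:9]=[C:1]1[C@H:8]2CC[C@@H:3]1[C:4](C(F)(F)F)=[C:5]2c1cc(F)cc(F)c1`, is a bridged bicyclic ketone. The carbonyl carbon C1 carries O9 and has just two other partners, C3 and C8. C3 and C8 are the bridgeheads, and each has one hydrogen. Next to C8 sits C5, which bears a phenyl ring with a fluorine at both meta positions. Next to C3 sits C4, which bears the trifluoromethyl group. C5 and C4 share the carbon-carbon double bond of the bicyclic frame, and a chain of two methylene groups also links C3 to C8. The carbonyl carbon is a one-atom bridge across a six-membered carbocycle.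

Right side: two molecules. One is carbon monoxide, `[C-:1]#[O+:9]`, drawn with a formal negative charge on C1 and a formal positive charge on O9. The other, `Fc1cc(F)cc(C2=CCCC=C2C(F)(F)F)c1`, is a six-membered carbocycle with two ring double bonds, the diene.

Now the bond changes. C8-C1 breaks and C3-C1 breaks. C8-C5 rises to a double bond, C4-C3 rises to a double bond, and C5-C4 drops to a single bond. C1-O9 is drawn double in the ketone and triple in carbon monoxide. The termini of the diene are C8 and C3, and the inner pair are C5 and C4, the two substituted carbons.

One set of geometries, optimised at B3LYP-D3(BJ)/def2-SVP, serves both levels; a reaction energy is the difference between the separate, relaxed molecules of the two sides; electronic energies in the gas phase are used throughout. The reaction energy of this step is 12.2 kcal/mol at B3LYP-D3(BJ)/def2-SVP, 5.9 kcal/mol at B3LYP-D3(BJ)/def2-TZVP; that is a shift of -6.3 kcal/mol. Within the class, over 454 counted steps, shifts run from -6.9 kcal/mol to -5.6 kcal/mol in eight cases of ten, with a median of -6.3 kcal/mol; this step, one of those counted, lies inside that span. For a further step in this class, the class's rule gives its reaction energy at B3LYP-D3(BJ)/def2-TZVP as the one at B3LYP-D3(BJ)/def2-SVP less 6.3 kcal/mol, give or take 0.7 kcal/mol, as far as that span reaches from the median; the margin is on the shift between the two levels alone, not on how accurate either level is. On this step 12.2 kcal/mol less 6.3 kcal/mol gives 5.9 kcal/mol, which is the value computed at B3LYP-D3(BJ)/def2-TZVP to the tenth.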